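`C[N+:9]([C-:2](F)[CH:6]=[CH2:3])=[CH2:7]`

How strongly does the barrier of this ring closure answer to the group on C2, the carbon drawn with the formal negative charge? The fluoro member runs as `C[N+:9]([C-:2](F)[CH:6]=[CH2:3])=[CH2:7]>>C[N:9]1[C:2](F)=[CH:6][CH2:3][CH2:7]1`, and the 2-fluorophenyl member runs as `C[N+:9]([C-:2](c1ccccc1F)[CH:6]=[CH2:3])=[CH2:7]>>C[N:9]1[C:2](c2ccccc2F)=[CH:6][CH2:3][CH2:7]1`. The two reactions differ at one position: C2 carries a fluorine atom in the first, and a phenyl ring with fluorine beside its point of attachment in the second.

In both members, N9 is drawn with the formal positive charge and a double bond to the methylene carbon C7, while C3 is the terminal methylene of the vinyl arm. C7-C3 forms, C2-C6 rises to a double bond, and N9-C7 and C6-C3 each drop to a single bond. The product `CN1CCC=C1F` has a five-membered ring.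

The varied group therefore stands directly on an atom whose bond order changes. It is not on either end of the new bond: C3 is reached from C2 through C6, and C7 through N9. Two questions are open. Does the change at C2 reach the barrier? And does it alter how far the new bond has come at the transition state?

Throughout this discussion, the level is ωB97M-V/def2-TZVP//B3LYP-D3(BJ)/def2-SVP in the gas phase and the energies are given in electronic energy, unless something else is named; a barrier is counted from the reactant at its lowest located minimum. For the first question, going from the 2-fluorophenyl member to the fluoro member lowers the barrier in electronic energy above the reactant at its lowest located minimum at ωB97M-V/def2-TZVP//B3LYP-D3(BJ)/def2-SVP in the gas phase by 2.3 kcal/mol, from 10.6 kcal/mol to 8.3 kcal/mol.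

Now the saddle points, beginning with the new bond, the one that joins the two methylene ends. Here, by bond order is meant the Wiberg bond order in the IAO basis, at B3LYP-D3(BJ)/def2-SVP. In the calculation, the share of its change in bond order that C7-C3 has made at the transition state of the 2-fluorophenyl member, 30%, and that at the transition state of the fluoro member, 30%, are about the same. As for the position on the path, the transition state is early in both members.

Where does each step end? For the two products, the reaction energy in electronic energy between the separate, relaxed molecules of the two sides at ωB97M-V/def2-TZVP//B3LYP-D3(BJ)/def2-SVP in the gas phase for the 2-fluorophenyl member, -44.7 kcal/mol, is higher than that for the fluoro member, -48.2 kcal/mol.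

How far the effect hangs on the level can be read from a second pair of barriers. The barrier in electronic energy above the reactant at its lowest located minimum at B3LYP-D3(BJ)/def2-SVP in the gas phase for the fluoro member, 10.3 kcal/mol, is lower than that for the 2-fluorophenyl member, 12.0 kcal/mol.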